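`[CoH:1]<-1(<-[C-]#[O+])(<-[C-]#[O+])(<-[P:4](c2ccccc2)(C)C)<-[CH:5](COc2c3c(ccc2)CCN(C)CC3)=[CH2:3]1`

A: The organic partner is an allyl ether of a phenol whose aromatic ring is fused to an azepine with a methyl on its nitrogen, and it is bound to cobalt through its alkene, C5 and C3. Only those alkene carbons touch the metal; the ether oxygen and the ring nitrogen hold no bond to it.

B: Show me the step. `[CoH:1]<-1(<-[C-]#[O+])(<-[C-]#[O+])(<-[P:4](c2ccccc2)(C)C)<-[CH:5](COc2c3c(ccc2)CCN(C)CC3)=[CH2:3]1>>[Co:1](<-[C-]#[O+])([CH2:3][CH2:5]COc1cccc2CCN(C)CCc12)(<-[P:4](C)(C)c1ccccc1)<-[C-]#[O+]`

A: Arrows mark atoms through which ligands lend electrons to the metal, and arrows from neighbouring carbons stand together for one side-on hold. In the final form C3 is bonded to Co1 as the end of an alkyl chain, and C5 carries the former H1 beside the ether methylene.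

B: What sits on the metal?

A: In the starting complex Co1 bears dimethylphenylphosphine and two carbon monoxide ligands. Co1 also holds H1 and the side-on alkene.

B: How do the reacting atoms stand?

A: At the start the alkene is already lined up with the bond from Co1 to H1. On Co1, P4 starts beside H1, and at the end it still stands beside H1.

B: What kind of step is it?

A: The change drawn is an insertion of an alkene into a cobalt-hydrogen bond that gives the linear alkyl. C5-H1 forms, and Co1-H1 and Co1-C5 pass into an agostic contact. OrbMol v2 (a neural network potential) supplied both energies and geometries; OrbMol v2 approximates ωB97M-V/def2-TZVPD, and a small network trained at this level on like steps corrected geometries and energies alike.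

B: Which spin state was used?

A: The complex was computed as a singlet at all three points.

B: The forecaster saw the drawing, the kind of step, the method and a note on the starting form, and no number. It judged that little reorganisation was needed, the hydrogen only having to swing across to C5 through a compact arrangement. It reasoned that the phosphine, a stronger donor than carbon monoxide, made H1 more hydridic and held the alkene a little more firmly, while the bulk of P4 gently pushed the hydrogen toward the alkene. The forecaster expected delivery to the more hindered, slightly electron-poor C5 to leave the metal comfortably on the unhindered C3, with a modest barrier. It reasoned that a carbon-hydrogen bond and a metal-carbon bond, replacing a metal-hydrogen bond and the alkene pi bond, made the step mildly downhill, with an agostic contact from the new C5-H1 bond or weak contact from the ether oxygen recovering part of the lost alkene hold. It expected a fairly early to central saddle point, with Co1-H1 stretched only modestly. The forecaster judged that hydrides in such migrations stayed strongly metal-bound at the saddle point, which kept C5-H1 long.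

A: The measure is gas-phase electronic energy, from the starting minimum. The step passes over an activation barrier of 1.5 kcal/mol. One starting conformer stands behind the barrier. On the barrier the forecaster gave 9.0 kcal/mol, which is 7.5 kcal/mol too high.

B: What lies beyond the saddle point?

A: Counted from the start, the final form is 6.7 kcal/mol lower. The guess for the end minus the start, -6.0 kcal/mol, turned out 0.7 kcal/mol too high. The profile also carries a barrier of 8.2 kcal/mol for the way back. One barrier of the step, forward or back, is near the error of the method. Zero-point energy is left out of the electronic energies, while a hydrogen moves in this step.

B: How does the hydrogen travel?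

A: C5-H1 moves from 1.63 Å at the saddle point to 1.18 Å in the second minimum. The guess of 1.72 Å for C5-H1 at the saddle point turned out 0.09 Å too long. Co1-H1 comes to 1.50 Å at the saddle, against 1.47 Å in the first minimum and 1.72 Å in the second minimum. The forecast of 1.56 Å for Co1-H1 at the transition state lay 0.06 Å too long.

B: And the heavy atoms around it?

A: Co1-C5 passes from 2.17 Å through 2.12 Å at the transition state to 2.20 Å. At the saddle point C5-C3 is 1.40 Å; it is 1.37 Å in the first minimum and 1.50 Å in the second minimum. At the transition state Co1-C3 is 2.06 Å, in the second minimum 1.95 Å. Co1-P4 reads 2.21 Å in the transition structure, against 2.18 Å in the first minimum and 2.23 Å in the second minimum.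

B: What are the angles around the moving hydrogen?

A: At the saddle point the angle Co1-H1-C5 comes to 85°. The angle C3-Co1-H1 is 89° at the saddle point.

B: What holds the final form together?

A: At the end H1 and C5 are held by Co1 in an agostic contact, which the drawing does not show.

B: Which questions remain open?

A: Forms with the ligands rearranged were not computed. No other reactive group of the molecule was examined. The drawing fixed which carbon ends on cobalt, and the calculation did not choose it.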